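What sits on the reacting atoms? In `[CH2:10]=[CH:9]OC` the carbon C9 carries a methoxy group, and C10 is a plain methylene end. In `C[C:2](=[O:3])[O:7][OH:8]` the outer peroxide oxygen O8 holds H8 and is joined through O7 to the carbonyl carbon C2, which bears a methyl group and the carbonyl oxygen O3.

Which bonds must change? The products are `CO[C@@H:9]1[CH2:10][O:8]1` and `C[C:2](=[O:7])[OH:3]`. C10-O8 forms and C9-O8 forms, so a three-membered ring closes on O8. O8-O7 breaks. O8-H8 breaks and H8-O3 forms, which hands the hydrogen to the former carbonyl oxygen.

How high would one put the climb from the structures alone? The forecaster reasoned that the methoxy group feeds its lone pair into the double bond. It reasoned that such an alkene should take up an electrophilic oxygen quickly, so the barrier should lie below that of an unsubstituted alkene. The forecaster judged the peroxyacid to be an ordinary oxygen donor.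

How much energy would be set free? The forecaster reasoned that a weak bond between two oxygens is traded for two strong carbon-oxygen bonds, and it expected this to outweigh the lost pi bond. It expected the methoxy group to take back a small part, because its conjugation with the alkene would be lost.

On the convention of the energies, what follows is electronic energy at ωB97M-V/def2-TZVP on geometries from B3LYP-D3(BJ)/def2-SVP in the gas phase wherever nothing else is named, with each barrier counted from the separated molecules. The calculation gives a 22.5 kcal/mol barrier in electronic energy above the separated molecules at ωB97M-V/def2-TZVP//B3LYP-D3(BJ)/def2-SVP in the gas phase. On the height, the blind forecast of 11.0 kcal/mol for the barrier in electronic energy above the separated molecules at ωB97M-V/def2-TZVP//B3LYP-D3(BJ)/def2-SVP in the gas phase came out 11.5 kcal/mol too low. For the two sides the calculation gives a reaction energy of -49.0 kcal/mol in electronic energy between the separate, relaxed molecules of the two sides at ωB97M-V/def2-TZVP//B3LYP-D3(BJ)/def2-SVP in the gas phase. On this quantity, the blind forecast of -53.0 kcal/mol for the reaction energy in electronic energy between the separate, relaxed molecules of the two sides at ωB97M-V/def2-TZVP//B3LYP-D3(BJ)/def2-SVP in the gas phase came out 4.0 kcal/mol too low.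

What does the kind of energy do to the number? By the calculation, going from electronic energy to electronic energy with zero-point energy moves the barrier, counted from the separated molecules, by 0.0 kcal/mol, which counts as about the same. Likewise, going from electronic energy to enthalpy moves the barrier, counted from the separated molecules, by 0.0 kcal/mol, which counts as about the same. The next kind gives a 33.1 kcal/mol barrier in free energy (harmonic, 1 atm) above the separated molecules at ωB97M-V/def2-TZVP//B3LYP-D3(BJ)/def2-SVP in the gas phase.

What is the treatment of low modes after Grimme? Each vibration's entropy is placed between that of a harmonic oscillator and that of a free rotor, nearer to the rotor the softer the vibration is, while zero-point energy and enthalpy stay harmonic. With it the calculation gives a 34.3 kcal/mol barrier in free energy (low modes after Grimme, 1 atm) above the separated molecules at ωB97M-V/def2-TZVP//B3LYP-D3(BJ)/def2-SVP in the gas phase.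

What does the standard state do? With the harmonic entropy, going from electronic energy to free energy (harmonic, 1 M) raises the barrier, counted from the separated molecules, by 8.7 kcal/mol. With the other treatment, going from electronic energy to free energy (low modes after Grimme, 1 M) raises the barrier, counted from the separated molecules, by 9.9 kcal/mol.

What do other levels give for the same saddle point? By the calculation, on this one geometry the barrier in electronic energy above the separated molecules in the gas phase comes to 10.2 kcal/mol at B3LYP-D3(BJ)/def2-SVP, 25.7 kcal/mol at M06-2X/def2-TZVP, 20.7 kcal/mol at ωB97X-D/def2-SVP and 22.5 kcal/mol at ωB97M-V/def2-TZVP. Against the geometry's own level, going from B3LYP-D3(BJ)/def2-SVP to ωB97X-D/def2-SVP//B3LYP-D3(BJ)/def2-SVP, in electronic energy in the gas phase, raises the barrier by 10.5 kcal/mol. In the same way, going from B3LYP-D3(BJ)/def2-SVP to M06-2X/def2-TZVP//B3LYP-D3(BJ)/def2-SVP, in electronic energy in the gas phase, raises the barrier by 15.5 kcal/mol.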